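`CC/[CH:6]=[N+:1](/C)[O-:9].CC[C:3]#[C:2]C>>CC[C@@H:6]1[N:1](C)[O:9][C:3](CC)=[C:2]1C`

`CC(=O)/[CH:6]=[N+:1](/C)[O-:9].CC[C:3]#[C:2]C>>CC[C:3]1=[C:2](C)[C@@H:6](C(C)=O)[N:1](C)[O:9]1`

Each of the two reactions drawn here, read from left to right, is a 1,3-dipolar cycloaddition of a nitrone to an alkyne.

The ethyl member and the acetyl member use the same alkyne, `C[C:2]#[C:3]CC`, with an ethyl group on C3 and a methyl group on C2. The nitrone has a common core too: in both members N1 carries a methyl group and the positive charge, O9 carries the negative charge, and C6 holds one hydrogen and is double-bonded to N1. The bond changes are the same in both reactions. Two bonds form, C6-C2 and O9-C3. C6-N1 drops to a single bond, and C2-C3, drawn triple in the alkyne, is drawn double in the product. The drawn product carries no formal charges. The one group that differs sits on C6: the ethyl member has an ethyl group there, the acetyl member an acetyl group. That places the change directly on an atom that gains a new bond, and the acetyl group is attached through its carbonyl carbon. Neither group has a bond of its own made or broken. Each product is a five-membered ring of C6, N1, O9, C3 and C2, with a carbon-carbon double bond between C2 and C3 and the ethyl or acetyl group on C6, drawn as a stereocentre.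

The barriers are given in electronic energy, all of them at B3LYP-D3(BJ)/def2-SVP; no structure is optimised anew in the solvent model: the geometries are the gas-phase ones; either member's barrier starts from the separated molecules; which barrier is the lower is said only for gaps over 1.0 kcal/mol.

The barriers in the gas phase are 11.6 kcal/mol for the ethyl member and 8.4 kcal/mol for the acetyl member; between the two lies a gap of 3.2 kcal/mol, the acetyl member being the lower.

The ethyl member's barrier stands at 13.7 kcal/mol and the acetyl member's at 10.7 kcal/mol in a conductor-like polarizable continuum model of toluene; the acetyl member's is the lower by 3.0 kcal/mol.

Set against the gas phase, the conductor-like model of toluene moves the ethyl member's barrier by +2.1 kcal/mol and the acetyl member's by +2.3 kcal/mol; the acetyl member's barrier less the ethyl member's makes a gap of -3.2 kcal/mol before the change and of -3.0 kcal/mol after, a move of 0.2 kcal/mol.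

Over 334 counted pairs, made of 339 reactions of this class, a barrier's move has a median size of 2.2 kcal/mol, a gap's move one of 0.2 kcal/mol, and eight of ten gaps move by no more than 0.5 kcal/mol; where the gap is called in the gas phase, in 224 pairs, the order holds in the conductor-like model of toluene in 210, turns in none and is too close to call in 14; this pair is one of those counted.

Turning to a further pair of the class, take the gap in the gas phase as the estimate of the gap in the conductor-like model of toluene, usually to within 0.5 kcal/mol; a single barrier is another matter: its median move, 2.2 kcal/mol, is at least twice the gap's, 0.2 kcal/mol; none of these numbers says how accurate the continuum model is.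

For this pair the gap's move is 0.2 kcal/mol: within the 0.5 kcal/mol that covers eight cases of ten; and the order stands: the lower barrier is the acetyl member's in the gas phase and in the conductor-like model of toluene.

How often such an estimate holds was counted on some computed cases of the class; for further cases it may hold less often.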